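As drawn, the trifluoromethyl reactant `C[C:7](=[O:2])/[CH:6]=[C:4](/C(F)(F)F)[CH3:9]` and the methoxy reactant `CO/[C:4]([CH3:9])=[CH:6]/[C:7](C)=[O:2]` share one skeleton. C7 bears the carbonyl oxygen O2 and a methyl group, C7 is bonded to C6, a double bond joins C6 to C4, and C4 carries the methyl carbon C9. The one difference is the remaining group on C4, a trifluoromethyl group in the first case and a methoxy group in the second. The two reactions are `C[C:7](=[O:2])/[CH:6]=[C:4](/C(F)(F)F)[CH3:9]>>C/[C:7]([OH:2])=[CH:6]/[C:4](C(F)(F)F)=[CH2:9]` and `CO/[C:4]([CH3:9])=[CH:6]/[C:7](C)=[O:2]>>CO[C:4](=[CH2:9])/[CH:6]=[C:7](/C)[OH:2]`. H9 moves from C9 to O2, so H9-C9 breaks and H9-O2 forms. C9-C4 and C6-C7 each rise to a double bond, while C4-C6 and C7-O2 each drop to a single bond. The group that varies therefore stands next to C9, the carbon that gives up H9, and C4 is an end of neither the forming nor the breaking bond.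

From the structures the forecaster reasoned that H9 would leave C9 as something proton-like and that negative charge would gather on the carbon framework. A trifluoromethyl group on C4 should make the hydrogens on C9 more acidic and should stabilize that charge. A methoxy group on C4 would do the opposite. Its lone pair should push electron density into the positions taking up the charge, and its push-pull arrangement with the carbonyl should lower the energy of the reactant. The forecaster concluded that the trifluoromethyl member would have the lower barrier, and it guessed a size for the gap.

What follows is electronic energy at ωB97M-V/def2-TZVP on geometries from B3LYP-D3(BJ)/def2-SVP in the gas phase wherever nothing else is named, with each barrier counted from the reactant at its lowest located minimum. On the direction of the effect, the blind forecast that the trifluoromethyl member would have the lower barrier does not hold: the barrier in electronic energy above the reactant at its lowest located minimum at ωB97M-V/def2-TZVP//B3LYP-D3(BJ)/def2-SVP in the gas phase for the methoxy member, 29.7 kcal/mol, is lower than that for the trifluoromethyl member, 32.0 kcal/mol. The blind forecast of 3.0 kcal/mol for the gap by which the trifluoromethyl member would lie below the other, both barriers taken in electronic energy above the reactant at its lowest located minimum at ωB97M-V/def2-TZVP//B3LYP-D3(BJ)/def2-SVP in the gas phase, came out 5.3 kcal/mol too large. Stated from one member to the other, the barrier in electronic energy above the reactant at its lowest located minimum at ωB97M-V/def2-TZVP//B3LYP-D3(BJ)/def2-SVP in the gas phase of the trifluoromethyl member lies 2.3 kcal/mol above that of the methoxy member.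

Each member's transition state comes next. H9-C9 is the bond whose carbon is attached to C4, and H9-O2 stands at the other end of the transfer. The bond orders are of Wiberg's kind, in the IAO basis, at B3LYP-D3(BJ)/def2-SVP. Across the pair, the two members are about the same in the mean share of their change in bond order that the two forming and breaking bonds have made, the share of its change in bond order that H9-O2 has made, the share of its change in bond order that H9-C9 has made and the synchronicity, all at the transition state. Bond by bond, H9-C9 and H9-O2 are about equally far along at the transition state of the methoxy member, and at the transition state of the trifluoromethyl member, H9-C9 and H9-O2 are about equally far along. As for its place on the path, the transition state is central in both members.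

The step ends at `C=C(/C=C(/C)O)C(F)(F)F` and `C=C(/C=C(/C)O)OC`. For these two end points, the reaction energy in electronic energy between the reactant and the product, each at its lowest located minimum at ωB97M-V/def2-TZVP//B3LYP-D3(BJ)/def2-SVP in the gas phase for the methoxy member, 10.3 kcal/mol, is higher than that for the trifluoromethyl member, 9.1 kcal/mol. The calculation that supplied the geometries has its own pair of barriers: the barrier in electronic energy above the reactant at its lowest located minimum at B3LYP-D3(BJ)/def2-SVP in the gas phase for the methoxy member, 27.3 kcal/mol, is lower than that for the trifluoromethyl member, 29.3 kcal/mol.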